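Let us begin with what is drawn on the board: `c1c(C(C)C)c(Oc2cnc(N)nc2N)cc(c1OC)[C:9]#[CH:8].[N+:1](=[N-:5])=[N:7]C1CCCCC1>>O(C)c1c(cc(c(C(C)C)c1)Oc1c(N)nc(nc1)N)-[c:9]1[cH:8][n:7](C2CCCCC2)[n:1][n:5]1`. In kind, the step is a cycloaddition of an azide to a terminal alkyne that gives the 1,4-triazole. On the left stands the substrate, a benzene ring with a methoxy group, an isopropyl group, an ether oxygen to a diaminopyrimidine ring, and the alkyne. C9 is the alkyne carbon bonded to that benzene ring, and C8 is the terminal carbon with its hydrogen. Beside it stands the cyclohexyl azide: N7 is bonded to the cyclohexyl ring, N1 is the central nitrogen, and N5 is the outer one. We read two new bonds off the drawing: C8-N7 forms and C9-N5 forms. On the right, the product carries a five-membered triazole ring, with the cyclohexyl ring on one nitrogen and the benzene ring on a carbon.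

Before any calculation, we can ask what a blind forecast made of this. The forecaster had the drawings, the bonds that change, the method and the questions, but no number. The forecaster reasoned that the main cost would lie in bending the azide and the alkyne away from linearity. It thought the aryl ring would offer only modest conjugative help. It also expected no strong polar acceleration from an alkyl azide. The methoxy group beside the alkyne should add a slight cost too. The forecaster concluded that the barrier would sit close to that of simple alkyl azides with aryl acetylenes.

For the lengths, the forecaster pictured C8 as open to approach since it carried only hydrogen. It reasoned that N7 would have the larger frontier orbital coefficient and would make the tighter contact. The substituted ring on C9 should hinder that carbon. So C8-N7 should be the shorter bond at the saddle point, and C9-N5 should be the longer.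

Let us turn to the calculation. Both geometries and energies were produced by a neural network potential named OrbMol v2. The potential was trained to match ωB97M-V with def2-TZVPD. A small network trained on like steps at the potential's target DFT level corrected geometries and energies alike. One convention first: the scale is gas-phase electronic energy, from the complex of both partners. The overall change comes to a -67.3 kcal/mol reaction energy between the two end minima. And the saddle point? For the climb we get a 28.9 kcal/mol barrier, and the blind guess of 23.0 kcal/mol for the barrier lies 5.9 kcal/mol under the calculated value. Only one starting arrangement and conformer of the partners was followed.

Now the bonds at the transition state. A word on terms: GFN2-xTB supplied the Wiberg bond orders and the charges. The two forming bonds carry a C8-N7 bond order of 0.25 at the saddle point and a C9-N5 bond order of 0.26. The alkyne carbons show a C8-C9 bond order of 2.52. Along the azide chain we write an N7-N1 bond order of 1.50 and an N1-N5 bond order of 2.03.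

Next, the distances. On the product side we note C8-N7 at 1.35 Å at the product end of the path and C9-N5 at 1.36 Å at the end of the path. Back at the saddle point we read C8-N7 at 2.15 Å at the saddle, and the forecast of 2.12 Å for C8-N7 is 0.03 Å shorter than the calculated value. The other new bond stands at C9-N5 at 2.14 Å in the transition state, and the forecast of 2.25 Å for C9-N5 is 0.11 Å longer than the calculated value.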